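I begin with what the forecaster could see. It had the drawn structures, the four bonds that change, and the questions. It had no number from any calculation.

I read the same drawings. The reaction is `C[OH:1].[H]/N=[C:8](C)\[C:2](C)=N/[H]>>[H]/N=[C:2](/C)[O:1]C.[H]/N=[CH:8]/C`. One reactant is `C[OH:1]`. Its oxygen is O1, and H1 sits on that oxygen. The other reactant is `[H]/N=[C:8](C)\[C:2](C)=N/[H]`. Here C8 and C2 are bonded to each other. Each of the two carries a methyl group and a double bond to nitrogen. On the product side I find `[H]/N=[C:2](/C)[O:1]C` and `[H]/N=[CH:8]/C`. I commit to the bookkeeping. O1-C2 forms. H1-C8 forms. O1-H1 breaks. C8-C2 breaks. The reacting atoms O1, C2, C8 and H1 make a ring of four atoms at the transition state.

Now the forecast. The forecaster reasoned that a four-centre arrangement should be costly, because the orbitals could not align for all four changes at once. It reasoned that a whole carbon-carbon single bond would have to be given up as well. The forecaster thought the two nitrogens would help. In the forecaster's view the nitrogen on C2 would take up electron density as oxygen attacks. It thought the nitrogen on C8 would let that carbon bear carbanion character while it takes the proton. The forecaster assumed the methyl groups would change little. It concluded that the barrier should be high. The forecaster judged the carbon-carbon bond to be the hardest thing to break, and it thought the product would be only slightly stabilised against the reactants. The forecaster inferred that the transition state should be central. It pictured C8-C2 as stretched, partly broken but still interacting. It expected the proton to be roughly shared between oxygen and carbon, with O1-H1 lengthened.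

Bond orders (Wiberg, IAO basis) and IAO charges are ours, at B3LYP-D3(BJ)/def2-SVP on the geometries of the RGD1 data set. The saddle point and the energies are that set's own: electronic energies at B3LYP-D3/TZVP in the gas phase, each side as the set optimised it, each molecule on its own. The set assigned the saddle point to this reaction with a trained classifier, and it reports no path followed from it at a DFT level.

I take the geometry of the saddle point, bond by bond. For the bond from oxygen to hydrogen the optimised structure has O1-H1 at 1.23 Å at the transition state. The forecast of 1.26 Å for O1-H1 came out 0.03 Å too long, which counts as a hit. Next I look at the bond between the two imine carbons, and I find C8-C2 at 2.29 Å. On this distance: the forecast of 2.08 Å for C8-C2 came out 0.21 Å too short. The two forming bonds complete the ring, with H1-C8 at 1.39 Å and O1-C2 at 1.97 Å.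

Lengths are one measure. Bond orders are the other. For the two breaking bonds, the bond order of C8-C2 at the transition state, 0.24, is smaller than that of O1-H1, 0.38. For the two forming bonds, the bond order of H1-C8 at the transition state, 0.41, and that of O1-C2, 0.36, are about the same.

How far has each bond come? Among the breaking bonds, C8-C2 stands at 76% of its change in bond order at the transition state, and O1-H1 stands at 57% of its change in bond order. Among the forming bonds, H1-C8 stands at 44% of its change in bond order, and O1-C2 stands at 35% of its change in bond order. I set the carbon-carbon bond against its ring neighbours: C8-C2 is further along than H1-C8 at the transition state, and C8-C2 is further along than O1-C2 at the transition state. Over the whole ring, the four forming and breaking bonds have made 53% of their change in bond order on average at the transition state. As to where the saddle point stands between the two sides, the blind forecast that the transition state would be central holds: the transition state is central.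

The energies remain. The balance of the two sides is a reaction energy that comes to -3.4 kcal/mol. For the way back I note a reverse barrier of 75.0 kcal/mol above the separate products. In the forward direction the calculation gives a 71.6 kcal/mol barrier above the separate reactants. For this height, the blind forecast of 52.0 kcal/mol for the barrier came out 19.6 kcal/mol too low.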